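The forecaster's first thought on seeing these structures is that four atoms would have to trade partners within one small ring. Let us put the species on the board: the enamine `C=[C:3](CC)[NH2:8]`, the ketene `C=[C:2]=[O:7]`, and the single product `C=[C:2]([O:7][C:3](=C)CC)[NH2:8]`. Reading the drawings, C2-N8 forms, C3-O7 forms, and C3-N8 breaks. The reacting atoms C2, O7, C3 and N8 make up a ring of four atoms at the transition state.

Now the reasoning behind the guesses. The forecaster reasoned that the amino nitrogen would be a good nucleophile toward the central ketene carbon, so that the nitrogen should be largely bound to that carbon at the saddle point. The hard part, it reasoned, would be substitution at the vinylic carbon of the enamine. The forecaster thought that this carbon would offer no good acceptor orbital for the incoming oxygen. It reasoned also that the bond from this carbon to nitrogen would be strengthened by enamine conjugation, and that this conjugation would be lost once the nitrogen lone pair is committed to the ketene carbon. The forecaster expected poor orbital overlap in so small a ring as well. On barrier height, the forecaster expected a value above that of an ordinary addition to ketene.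

For the look of the transition state, the forecaster argued from the energy balance. It reasoned that the product would have given up the ketene carbonyl without gaining an amide, so that the two sides should lie close in energy. The forecaster pictured the saddle point as mainly a handover of the vinylic carbon from nitrogen to oxygen. The breaking bond should then be partly stretched, and the forming contact to oxygen should be partly made. The forecaster concluded that the position would be central.

Bond orders (Wiberg, IAO basis) and IAO charges are ours, at B3LYP-D3(BJ)/def2-SVP on the geometries of the RGD1 data set. The saddle point and the energies are that set's own: electronic energies at B3LYP-D3/TZVP in the gas phase, each side as the set optimised it, each molecule on its own. The set assigned the saddle point to this reaction with a trained classifier, and it reports no path followed from it at a DFT level.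

We take the geometry of the ring before anything else. For the bond to oxygen, the optimised saddle point has a C3-O7 distance of 1.75 Å at the transition state. Here the forecast of 1.90 Å for C3-O7 is 0.15 Å longer than the calculated value and counts as a hit. Beside it, the bond that breaks shows a C3-N8 distance of 1.79 Å. On that stretch: the forecast of 1.60 Å for C3-N8 is 0.19 Å shorter than the calculated value. The third side of the ring is found with a C2-N8 distance of 1.50 Å and a C2-N8 bond order of 0.90.

How far has each bond come? In terms of bond order, C2-N8 has made 81% of its change in bond order, and C3-O7 has made 56% of its change in bond order. For the breaking bond, C3-N8 has made 49% of its change in bond order. Averaging over them, the three forming and breaking bonds have made 62% of their change in bond order on average. As to where the saddle point sits, the blind forecast that the transition state would be central does not hold: the saddle point is late.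

That leaves the energies. Between the two sides we have a reaction energy that comes to -5.6 kcal/mol. At this level, the step runs further downhill from the separate reactants than the forecaster's guess of two sides close in energy suggested. For the way back the data set has a reverse barrier of 80.4 kcal/mol above the product. In the forward direction the calculation gives a barrier of 74.8 kcal/mol above the separate reactants. The blind forecast of 55.0 kcal/mol for the barrier lies 19.8 kcal/mol under the calculated value.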